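Which bonds have to be made and which broken in `COC(=O)[CH:9]=[N+:7]=[N-:6].C[CH:4]=[S:8]>>COC(=O)[C@@H:9]1[N:7]=[N:6][C@H:4](C)[S:8]1`?

The step drawn here, read from left to right, is a 1,3-dipolar cycloaddition of a diazo compound to a thiocarbonyl group.

Two bonds are new on the product side, C9-S8 and N6-C4. No connection between two atoms is lost outright as drawn: C9-N7 drops to a single bond, and S8-C4 drops to a single bond. On the left stand two molecules. The diazo compound is methyl diazoacetate: C9 carries one hydrogen and the methyl ester group, and a double bond joins it to N7, which bears the positive formal charge, while the terminal N6 bears the negative one. The other molecule is thioacetaldehyde: C4 carries one hydrogen and a methyl group, and a double bond joins it to S8. On the right stands one molecule, with a ring of five atoms running C9, N7, N6, C4, S8. N7 and N6 are joined there by a double bond, and the drawing gives no atom of the ring a formal charge. C9 and C4 are stereocentres in the product, each with four different substituents, and the drawing fixes the configuration at both.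

Both levels are run on one set of geometries, from B3LYP-D3(BJ)/def2-SVP; the comparison is of electronic energies in the gas phase; reaction energies are differences between the separate, relaxed molecules of the two sides.

From B3LYP/def2-SVP to B3LYP-D3(BJ)/def2-SVP this step's reaction energy goes from -18.2 kcal/mol to -25.4 kcal/mol: the reaction energy shifts by -7.2 kcal/mol.

Within the class, over 71 counted steps, the median shift is -8.1 kcal/mol, with eight of ten between -9.5 kcal/mol and -6.2 kcal/mol; this step is among those counted and lies inside that span.

As to a further step of the class, the class's rule gives that step's reaction energy at B3LYP-D3(BJ)/def2-SVP as the one at B3LYP/def2-SVP less 8.1 kcal/mol, allowing 1.9 kcal/mol, as far as that span reaches from the median; the margin tells how well the one level can stand in for the other in this class, not how accurate either is.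

For this step the rule yields -18.2 kcal/mol less 8.1 kcal/mol, that is -26.3 kcal/mol; the value computed at B3LYP-D3(BJ)/def2-SVP is -25.4 kcal/mol, a gap of 0.9 kcal/mol, inside the margin.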